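What does a reader see who has only the drawn structures? The forecaster thought at once of a four-centre exchange. Before that reasoning is retold, the molecules need their names: partner A is `N[C:3](=O)[OH:5]`, which bears C3 and O5, and partner B is `[CH2:2]=[CH:4]OC`, which bears C2 and C4. As drawn, C2-C3 forms, C4-O5 forms and C3-O5 breaks, while C4-C2 drops to a single bond. The product is `COC(O)CC(N)=O`, in which the hydroxyl oxygen has moved from one carbon to another. The reacting atoms form a ring of four atoms at the transition state.

The forecaster reasoned that the methoxy group would make the terminal alkene carbon the attacking end. It reasoned that the inner alkene carbon would tolerate positive charge and that the carbonyl carbon would be the electrophilic site. The forecaster argued that the amino group should slow attack at that carbon. It thought that an oxygen leaving without any proton shuttle would be costly, and it expected the barrier to carry that cost. The forecaster judged the exchange of bonds to be roughly thermoneutral, so it expected a transition state near the middle of the path. There the new carbon-carbon bond should still be long, and the old carbon-oxygen bond should be stretched without having come apart.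

What has to be known to test this? Geometry comes before energy. The question is where the atoms of the ring stand at the saddle point, and the carbon-carbon contact is the natural place to start. The optimised structure has C2-C3 measuring 1.73 Å at the transition state, to be set beside C2-C3 measuring 1.53 Å at the product end of the path. On that distance, the blind forecast of 2.05 Å for C2-C3 at the transition state came out 0.32 Å too long.

Next comes the bond that has to give way. The calculation starts from C3-O5 measuring 1.34 Å at the reactant end of the path and arrives at C3-O5 measuring 1.62 Å at the transition state. The forecast of 1.85 Å for C3-O5 came out 0.23 Å too long. The remaining side of the ring is the contact of the oxygen with its new carbon, and here C3-O5 at the transition state, 1.62 Å, is shorter than C4-O5, 2.13 Å.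

Is this saddle point a true one, and what moves in it? The frequency analysis yields a single imaginary frequency of 548i cm-1.

Lengths alone do not say how far a bond has changed, and a measure of bonding is needed. A word on that measure: the bond orders are of Wiberg's kind, in the IAO basis and the charges are IAO charges, at B3LYP-D3(BJ)/def2-SVP. By it, C2-C3 has covered 68% of the way to its product bond order at the transition state, and C4-O5 has covered 25% of the way to its product bond order. For the breaking bond, C3-O5 has covered 42% of the way to its product bond order. How do these shares come out over the whole ring? In the computed structure the three forming and breaking bonds have made 45% of their change in bond order on average. As to where on the path the saddle point lies, the blind forecast that the transition state would be central holds: this is a central transition state.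

Does charge pass between the two molecules on the way? In the computed charges, partner B has given up 0.43 e of charge at the transition state.

One question is left, and it is the one that asks for an energy: how high is the climb? The convention has to be fixed beforehand: barriers are counted from the separated molecules; unless something else is named they are given in electronic energy, in the gas phase, at M06-2X/def2-TZVP//B3LYP-D3(BJ)/def2-SVP. A sceptic also asks whether the answer depends on the functional. Two other functionals are at hand, one yielding a 54.7 kcal/mol barrier in electronic energy above the separated molecules at B3LYP-D3(BJ)/def2-SVP in the gas phase. The other yields a 56.0 kcal/mol barrier in electronic energy above the separated molecules at ωB97M-V/def2-TZVP//B3LYP-D3(BJ)/def2-SVP in the gas phase. The reference method of this text arrives at a 58.9 kcal/mol barrier in electronic energy above the separated molecules at M06-2X/def2-TZVP//B3LYP-D3(BJ)/def2-SVP in the gas phase. Against that height, the blind forecast of 45.0 kcal/mol for the barrier in electronic energy above the separated molecules at M06-2X/def2-TZVP//B3LYP-D3(BJ)/def2-SVP in the gas phase came out 13.9 kcal/mol too low.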